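`[CH:8]#[N+:6][NH-:5].C[C:7](C)=[CH:1]C=O>>C[C:7]1(C)[CH:8]=[N:6][NH:5][C@H:1]1C=O`

`[CH:8]#[N+:6][NH-:5].C[C:7](C)=[CH:1]C#N>>C[C:7]1(C)[CH:8]=[N:6][NH:5][C@@H:1]1C#N`

One class holds both reactions shown: taken from left to right as drawn, either one is a 1,3-dipolar cycloaddition of a nitrile imine to an alkene.

Both the formyl member and the cyano member start from the same nitrile imine, whose end atoms are C8 and N5, with N6 between them; N6 carries the formal positive charge and N5 the formal negative one. Its partner on the left-hand side is an alkene with a C7-C1 double bond, in which C7 bears two methyl groups and C1 bears one hydrogen and the group that varies. On the right-hand side of each member stands one neutral five-membered ring, made up of C7, C8, N6, N5 and C1. Two bonds are new, C8-C7 and N5-C1. C7-C1 drops to a single bond, and C8-N6, drawn triple on the left, is drawn double on the right. No pair of atoms bonded on the left is unbonded on the right. The one changed group is a formyl group in the formyl member and a cyano group in the cyano member. On both sides it sits on C1, an atom whose bonds change.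

The structures of reactants and products were optimised once, in the gas phase, and both media use them; right-hand side less left-hand side, taken between the separate, relaxed molecules of the two sides: that is either member's reaction energy; the level B3LYP-D3(BJ)/def2-SVP and electronic energy are common to the four reaction energies; a difference of 1.0 kcal/mol or less is too close to call; above that, the lower reaction energy is the more negative or less positive one.

In the gas phase the formyl member shows a reaction energy of -55.4 kcal/mol, the cyano member one of -53.5 kcal/mol, so that the formyl member lies 1.9 kcal/mol lower.

For the reaction energy in a conductor-like polarizable continuum model of acetonitrile the calculation returns -54.0 kcal/mol for the formyl member and -51.2 kcal/mol for the cyano member; the difference comes to 2.8 kcal/mol, and the lower value belongs to the formyl member.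

The difference, the cyano member's reaction energy less the formyl member's, is what a formal exchange would cost or give: the cyano member's reaction forwards together with the formyl member's backwards.

On going from the gas phase to the conductor-like model of acetonitrile the reaction energy of the formyl member shifts by +1.4 kcal/mol, the one of the cyano member by +2.3 kcal/mol: the difference goes from +1.9 kcal/mol to +2.8 kcal/mol, a change of 0.9 kcal/mol.

From 213 reactions of this class 178 pairs were formed and counted: a reaction energy shifts by 1.2 kcal/mol in the median, a difference by 0.7 kcal/mol (sizes only); eight in ten differences change by 1.2 kcal/mol at most; for the 123 pairs that can be ranked in the gas phase, the ranking in the conductor-like model of acetonitrile is the same in 109, reversed in none and too close to call in 14; the pairs counted for the class include this pair.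

For one more pair from the class, carry the difference in the gas phase over unchanged; eight times out of ten the difference in the conductor-like model of acetonitrile lies within 1.2 kcal/mol of that; the ranking is kept in 109 of 123 ranked pairs; single reaction energies are shifted more, but less than twice as much: 1.2 kcal/mol against 0.7 kcal/mol in the median; what is measured is the change of medium, not the error of the continuum model.

In this pair the difference changes by 0.9 kcal/mol, within the rule's 1.2 kcal/mol; the formyl member stays the lower member, in the gas phase and in the conductor-like model of acetonitrile.

How often such an estimate holds was counted on some computed cases of the class; for further cases it may hold less often.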